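`COC[C-:9]([N+:8](C)=[CH2:7])[CH:2]=[C:6](C)[CH3:1]`

The question: how does a methoxymethyl group on C9 differ from an ethyl group there in the hydrogen shift from C1 to C7?

As drawn, the methoxymethyl member is `COC[C-:9]([N+:8](C)=[CH2:7])[CH:2]=[C:6](C)[CH3:1]` and the ethyl member is `CC[C-:9]([N+:8](C)=[CH2:7])[CH:2]=[C:6](C)[CH3:1]`. Both groups join C9 through a methylene carbon; there the ethyl group ends in a methyl, and the methoxymethyl group goes on through an oxygen to a methyl. Everything else is common to the two molecules. The step itself reads `COC[C-:9]([N+:8](C)=[CH2:7])[CH:2]=[C:6](C)[CH3:1]>>COC/[C:9]([N:8](C)[CH3:7])=[CH:2]/[C:6](C)=[CH2:1]`, and the ethyl member has the same change of bonds. H1 leaves the methyl carbon C1, which hangs on C6, and arrives on the methylene carbon C7, which hangs on N8. H1-C7 forms and H1-C1 breaks. Around them, N8-C7 drops to a single bond, C1-C6 rises to a double bond, C6-C2 drops to a single bond, and C2-C9 rises to a double bond.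

The varied group therefore stands on neither end of the moving hydrogen. Its atom C9 gains a double bond to C2 and is joined to N8, and N8 is joined to C7. On the other side, C2 leads through C6 to C1.

Three questions are open. What happens to the barrier when the group on C9 is exchanged? How far have the two bonds to H1 come in each transition state? Where does each member end?

Energies enter here, and what follows is electronic energy at ωB97M-V/def2-TZVP on geometries from B3LYP-D3(BJ)/def2-SVP in the gas phase, with each barrier counted from the reactant at its lowest located minimum, wherever nothing else is named. In the calculation, from the ethyl member to the methoxymethyl member the barrier in electronic energy above the reactant at its lowest located minimum at ωB97M-V/def2-TZVP//B3LYP-D3(BJ)/def2-SVP in the gas phase goes up by 1.2 kcal/mol, from 8.2 kcal/mol to 9.4 kcal/mol.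

Now the two transition states, where charges are IAO charges and bond orders are Wiberg bond orders in the IAO basis, at B3LYP-D3(BJ)/def2-SVP. The transition state is early in both members. C7 stands nearer to the group on C9, and the bond to ask about is H1-C7, then H1-C1, along with the charges on the atoms they join. The two members are about the same in the share of its change in bond order that H1-C7 has made, the share of its change in bond order that H1-C1 has made, the charge on H1, the charge on C1 and the charge on C7, all at the transition state. Within the methoxymethyl member, at the transition state of the methoxymethyl member, H1-C1 and H1-C7 are about equally far along. For the other member, H1-C1 and H1-C7 are about equally far along at the transition state of the ethyl member.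

What remains is the end of the step, the product with its new methyl on N8 and its two carbon-carbon double bonds. For these products, the reaction energy in electronic energy between the reactant and the product, each at its lowest located minimum at ωB97M-V/def2-TZVP//B3LYP-D3(BJ)/def2-SVP in the gas phase for the ethyl member, -25.0 kcal/mol, is lower than that for the methoxymethyl member, -22.5 kcal/mol.

Finally, the barrier in electronic energy above the reactant at its lowest located minimum at B3LYP-D3(BJ)/def2-SVP in the gas phase for the ethyl member, 5.7 kcal/mol, and that for the methoxymethyl member, 6.5 kcal/mol, are about the same.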